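Let me read the drawing. `CS(=O)(=O)[N:6]=[N+:1]=[N-:3]` is a chain of three nitrogens on a methanesulfonyl group. I call the chain N6, N1, N3. N6 carries the sulfur, with its two oxygens and its methyl group. N1 carries the plus sign, N3 the minus sign, and N3 is the open end of the chain. Fine. `O=C1[CH:9]=[CH:7]CCC1` is a six-membered ring with a carbonyl group. Its one double bond joins C7 and C9. C9 stands right beside the carbonyl carbon. C7 stands beside a ring methylene, the start of a run of three methylenes. Each of C7 and C9 carries one hydrogen. Now the whole change as drawn: `CS(=O)(=O)[N:6]=[N+:1]=[N-:3].O=C1CCC[CH:7]=[CH:9]1>>CS(=O)(=O)[N:6]1[N:1]=[N:3][C@H:7]2CCCC(=O)[C@@H:9]12`.

As drawn, from left to right, this step is a 1,3-dipolar cycloaddition of an azide to an alkene.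

I list what changes. N6-C9 forms. N3-C7 forms. That puts N6 on the carbon beside the carbonyl carbon and N3 on the carbon beside the methylene. C9-C7 drops to a single bond. N6-N1 drops to a single bond. The new ring holds five atoms: N6, N1, N3, C7, C9. It shares C9-C7 with the six-membered ring. The sulfonyl group stays on N6, and the carbonyl group stays where it was. In the drawn product N1 and N3 carry no sign, and C7 and C9 are both stereocentres.

I fix my terms. By bond order is meant the Wiberg bond order in the IAO basis, by charge the IAO charge. Unless something else is named, barriers are counted from the complex of the two partners and given in electronic energy, in the gas phase, at B3LYP-D3(BJ)/def2-SVP.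

Now I watch two pairs of atoms: N6 with C9, and N3 with C7. Where do they stand on the climb? In the calculation, once 24% of the stretch of the path in which the bonds change lies behind, the electronic energy at B3LYP-D3(BJ)/def2-SVP in the gas phase has come to 19.5 kcal/mol above the complex of the two partners; N6-C9 measures 2.35 Å (bond order 0.13), N3-C7 measures 2.27 Å (0.18).

Now the top. Where does the transition state lie? 49% of the stretch of the path in which the bonds change lies before the transition state. How far have the forming bonds come there? Early or late is judged here by the bond orders: on average the two forming bonds have come 42% of their way at the transition state (early under 40%, late over 60%), which makes it central; the place on the way, in per cent of the stretch, is a second measure. How high is the transition state? The computed climb is a 24.6 kcal/mol barrier at B3LYP-D3(BJ)/def2-SVP in the gas phase, in electronic energy, above the complex of the two partners. Beside it stands a 29.0 kcal/mol barrier at ωB97M-V/def2-TZVP//B3LYP-D3(BJ)/def2-SVP in the gas phase, in electronic energy, above the complex of the two partners. The path runs in one stage.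

I go back to the same two pairs. Where do they stand on the other side of the transition state? Now, once 97% of the stretch of the path in which the bonds change lies behind, the electronic energy at B3LYP-D3(BJ)/def2-SVP in the gas phase has come to 2.6 kcal/mol above the complex of the two partners; N6-C9 measures 1.63 Å (bond order 0.85), N3-C7 measures 1.53 Å (0.94). At 97% of that stretch the path is not yet at its end: the energy there lies 10.5 kcal/mol above the minimum at the product end of the path. The calculation gives a reaction energy of -7.9 kcal/mol at B3LYP-D3(BJ)/def2-SVP in the gas phase, in electronic energy, between the minima at the two ends of the path.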